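`C/[C:1](O)=[C:7](\N)[CH:2]=O`

A methyl group and a hydroxyl group sit on C1, an amino group sits on C7, and an oxygen and H2 sit on C2, the formyl carbon, in the step `C/[C:1](O)=[C:7](\N)[CH:2]=O>>C[C@@H:1](O)[C:7](N)=[C:2]=O`. In this step, as in every member of its class, a carbon-hydrogen bond forms, a carbon-hydrogen bond breaks, a carbon-carbon single bond becomes a double bond and a carbon-carbon double bond becomes a single bond; the members are steps that start from one molecule, all from a public data set and recomputed here. Membership goes by the changing bonds and by which of them share an atom, not by what else the molecule bears; the largest member has 8 non-hydrogen atoms.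

What is the reactant? The molecule `C/[C:1](O)=[C:7](\N)[CH:2]=O` is an aldehyde on a chain of four carbons, with C7 joined to C1 by a double bond and to C2 by a single bond. Across that double bond the methyl group and the amino group stand cis, and the hydroxyl group and the formyl group stand cis as well.

Which bonds change? H2 passes from C2 to C1: C2-H2 breaks and C1-H2 forms. C1-C7 drops to a single bond, and C7-C2 rises to a double bond. At the saddle point C1, C7, C2 and H2 make up a ring of four atoms.

What is new in the product? The molecule `C[C@@H:1](O)[C:7](N)=[C:2]=O` is a ketene. C1 now bears four different groups, namely methyl, hydroxyl, the former H2 and the rest of the chain, and it is a stereocentre. C2 now bears no hydrogen and stands between a double bond to C7 and a double bond to oxygen.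

On geometries from B3LYP-D3(BJ)/def2-SVP throughout: electronic energies in the gas phase, with barriers from the minimum at the reactant end of the path.

Between M06-2X/def2-TZVP and ωB97M-V/def2-TZVP this step's barrier moves by -1.9 kcal/mol: from 70.1 kcal/mol to 68.2 kcal/mol. The 194 steps of its class computed alike show -1.3 kcal/mol in the median for that change, eight of ten between -1.9 kcal/mol and -0.7 kcal/mol: this step lies at the lower edge of that span. What carries over to a next step computed alike is the barrier at M06-2X/def2-TZVP plus the class's median, with an allowance of 0.6 kcal/mol, as an estimate of the barrier at ωB97M-V/def2-TZVP: eight of ten or more of the counted steps lay inside. Left as it stands, this step's 70.1 kcal/mol at M06-2X/def2-TZVP lies 1.9 kcal/mol from its barrier at ωB97M-V/def2-TZVP; with the median added the sum reads 68.8 kcal/mol and misses by 0.6 kcal/mol: within the allowance. This step is itself among the 194 steps counted.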